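What the forecaster could see were the drawn structures, the bonds that change, the level of theory and the medium; what it could not see was any number of the calculation. The reaction as drawn is `[CH2:2]=[S+:1][O-:5].C[C:8](C)=[CH:4]c1cccnc1>>C[C:8]1(C)[CH2:2][S:1][O:5][C@H:4]1c1cccnc1`. As drawn, from left to right, this step is a 1,3-dipolar cycloaddition of a sulfine (a thiocarbonyl oxide) to an alkene. Partner A is `[CH2:2]=[S+:1][O-:5]`, which bears S1, C2 and O5, and partner B is `C[C:8](C)=[CH:4]c1cccnc1`, which bears C4 and C8. In partner A, S1 carries C2 at one end and O5 at the other. In partner B, a double bond joins C8 to C4, C8 bears two methyl groups and C4 bears the pyridine ring. C2-C8 and O5-C4 are the two new bonds, and they close a five-membered ring of C2, S1, O5, C4 and C8 in the product.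

The forecaster pictured C2 as the carbon-like, nucleophilic end of partner A, paired with C8. It reasoned that C2-C8 should run ahead of O5-C4 and that any electron deficiency or radical character left at C4 would spread into the pyridine ring. It reasoned that this spreading would make a lagging O5-C4 cheap. The forecaster thought the two methyl groups on C8 would resist a very short C2-C8 distance, yet it expected that separation to be clearly shorter than O5-C4. The forecaster judged that two costs should shape the barrier, namely a trisubstituted alkene without electronic activation and a quaternary centre forming at C8. The forecaster concluded that one fairly advanced bond, one still long bond and a partly formed ring should put the saddle point in the middle of the path.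

The path runs in one stage. Its transition state is endo, and the reacting atoms form a ring of five there. The optimised structure has C2-C8 at 2.12 Å at the transition state. The forecast of 2.25 Å for C2-C8 was 0.13 Å too long, which counts as a hit. On the oxygen side, the same structure has O5-C4 at 2.44 Å. The forecast of 2.55 Å for O5-C4 was 0.11 Å too long, which counts as a hit. For comparison, the closed ring has C2-C8 at 1.55 Å at the product end of the path and O5-C4 at 1.42 Å.

By bond order is meant the Wiberg bond order in the IAO basis, by charge the IAO charge, at B3LYP-D3(BJ)/def2-SVP. How far have the two new bonds come at the saddle point? The structure carries a C2-C8 bond order of 0.44 at the transition state and an O5-C4 bond order of 0.21. The bonds already present in the partners stand at a C8-C4 bond order of 1.40, a C2-S1 bond order of 1.31 and an S1-O5 bond order of 1.18. Between the two molecules, partner A has taken up 0.12 e of charge at the transition state, and partner B has given up 0.12 e of charge at the transition state. C2-C8 has made 45% of its change in bond order at the transition state, and O5-C4 has made 21% of its change in bond order. On average the two forming bonds stand at 33% of their change in bond order. The blind forecast that the transition state would be central does not hold: the saddle point is early.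

The energy of the step comes next. Barriers are counted from the complex of the two partners; unless something else is named they are given in electronic energy, in the gas phase, at ωB97M-V/def2-TZVP//B3LYP-D3(BJ)/def2-SVP. The first question is what it costs to bring the partners into their saddle-point shapes and what they get back from each other. The 14.7 kcal/mol of electronic energy to distort partner A, the 12.1 kcal/mol of electronic energy to distort partner B and the electronic interaction energy of -16.3 kcal/mol between them add up to the barrier of 10.5 kcal/mol in electronic energy above the separated molecules at B3LYP-D3(BJ)/def2-SVP in the gas phase. Next to it stands a barrier of 18.4 kcal/mol in electronic energy above the complex of the two partners at B3LYP-D3(BJ)/def2-SVP in the gas phase. Keep basis-set superposition in mind: with a double-zeta basis, partners that sit close use each other's basis functions, so the complex and the saddle point both come out a few kcal/mol too low relative to the separated molecules. The electronic distortion energy of partner A at B3LYP-D3(BJ)/def2-SVP in the gas phase, 14.7 kcal/mol, is larger than that of partner B, 12.1 kcal/mol. A change of medium is the next question. Going from the gas phase to the SMD (solvation model based on density) continuum model of acetonitrile at B3LYP-D3(BJ)/def2-SVP, in electronic energy, moves the barrier, counted from the separated molecules, by 0.0 kcal/mol, which counts as about the same. Going from the gas phase to the SMD (solvation model based on density) continuum model of toluene at B3LYP-D3(BJ)/def2-SVP, in electronic energy, moves the barrier, counted from the separated molecules, by 0.5 kcal/mol, which counts as about the same. The path closes with a reaction energy in electronic energy between the minima at the two ends of the path at ωB97M-V/def2-TZVP//B3LYP-D3(BJ)/def2-SVP in the gas phase that comes to -30.7 kcal/mol. The height of the climb remains. The calculation arrives at a barrier of 27.6 kcal/mol in electronic energy above the complex of the two partners at ωB97M-V/def2-TZVP//B3LYP-D3(BJ)/def2-SVP in the gas phase. The blind forecast of 22.0 kcal/mol for the barrier in electronic energy above the complex of the two partners at ωB97M-V/def2-TZVP//B3LYP-D3(BJ)/def2-SVP in the gas phase was 5.6 kcal/mol too low.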